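`FC(F)(F)[C:1]([O:4][CH2:9][CH:8]=[CH2:2])=[CH2:7]`

Bonds to make and break: C7-C2 has to form and O4-C9 has to break in `FC(F)(F)[C:1]([O:4][CH2:9][CH:8]=[CH2:2])=[CH2:7]>>FC(F)(F)[C:1](=[O:4])[CH2:7][CH2:2][CH:8]=[CH2:9]`. The step drawn here, read from left to right, is a Claisen-type [3,3]-sigmatropic rearrangement of an allyl vinyl or allyl aryl ether, sulfide or amine. The reactant is an ether with two different carbon arms on O4. One arm is the vinyl part: C1 carries O4, a trifluoromethyl group and a double bond to the methylene end C7. The other arm is the allyl part: O4 is bonded to the methylene carbon C9, C9 to the methine carbon C8, and C8 has a double bond to the methylene end C2. Note the pairing: C7 and C2 are the two ends that join. C1-O4 rises to a double bond, and C9-C8 rises to a double bond. C7-C1 drops to a single bond, and C8-C2 drops to a single bond. At the saddle point C1, O4, C9, C8, C2 and C7 form a ring of six atoms, a chair. The product is a ketone: C1 now bears the carbonyl oxygen O4, and the new C7-C2 bond links two methylene carbons in a chain ending at the new C8-C9 double bond. The two barriers are taken from the reactant at its lowest located minimum; one level serves throughout, B3LYP-D3(BJ)/def2-SVP in the gas phase, for geometries and harmonic frequencies too; in this class one molecule passes through the saddle point. The energy that vibrations keep at absolute zero, the zero-point energy, differs between starting point and saddle point: that difference is added to the electronic barrier. With zero-point energy the barrier of this step reads 22.2 kcal/mol, in electronic energy 23.1 kcal/mol: they differ by the correction, -0.9 kcal/mol. The class is counted over 2,211 steps: their median correction is -1.4 kcal/mol, and four in five of them fall between -1.8 kcal/mol and -0.9 kcal/mol; the step told here lies at the upper end of that range. The rule to carry over: electronic barrier less 1.4 kcal/mol gives the barrier with zero-point energy, within 0.5 kcal/mol for at least four in five counted steps. Here: 23.1 kcal/mol less 1.4 kcal/mol leaves 21.7 kcal/mol, against 22.2 kcal/mol computed: 0.5 kcal/mol apart, inside the margin.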